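`[CH2:9]=[CH:4][CH:2]=[O:5].Clc1ccc([CH:3]=[CH2:8])cc1`

Start with what sits on the reacting atoms. C3 carries the chlorophenyl ring and one hydrogen, and its double-bond partner C8 is a methylene end. The chlorine sits on that ring, across from the carbon attached to C3. In the other molecule C9 is also a methylene end, double-bonded to C4. C4 is joined to C2, which holds one hydrogen and the carbonyl oxygen O5.

The step as drawn: `[CH2:9]=[CH:4][CH:2]=[O:5].Clc1ccc([CH:3]=[CH2:8])cc1>>Clc1ccc([C@H:3]2[CH2:9][CH:4]=[CH:2][O:5][CH2:8]2)cc1`.

Reading across the arrow, C9-C3 forms and O5-C8 forms, so a ring of six atoms closes, made of C3, C9, C4, C2, O5 and C8. In the same step C9-C4 drops to a single bond, C2-O5 drops to a single bond and C3-C8 drops to a single bond, while C4-C2 rises to a double bond. C3 stays bonded to the chlorophenyl ring.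

The step drawn here, read from left to right, is a hetero-Diels-Alder reaction of a heterodiene with an alkene. The saddle point of the step is exo, and its reacting atoms form a ring of six.

Note to self: one saddle point, several correct numbers called the barrier. How high does this saddle point lie? What becomes of that number when the level of theory changes, and when a continuum medium comes in? Where does the path come out?

A convention comes before any energy: energies are given in electronic energy at ωB97M-V/def2-TZVP//B3LYP-D3(BJ)/def2-SVP in the gas phase and a barrier is counted from the separated molecules, unless something else is named. For this saddle point the calculation gives a 26.3 kcal/mol barrier at ωB97M-V/def2-TZVP//B3LYP-D3(BJ)/def2-SVP in the gas phase, in electronic energy, above the separated molecules.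

Now the level of theory, on fixed geometries. One set of structures, the saddle point and the minima on both sides as optimised at B3LYP-D3(BJ)/def2-SVP, gives a barrier in electronic energy above the separated molecules in the gas phase of 20.1 kcal/mol at B3LYP-D3(BJ)/def2-SVP, 27.1 kcal/mol at B3LYP/6-31G(d), 24.5 kcal/mol at M06-2X/6-311+G(d,p), 22.1 kcal/mol at M06-2X/6-31G(d) and 26.3 kcal/mol at ωB97M-V/def2-TZVP. Taking these one at a time, with B3LYP-D3(BJ)/def2-SVP as the reference, B3LYP/6-31G(d)//B3LYP-D3(BJ)/def2-SVP gives a barrier, counted from the separated molecules, that is 7.0 kcal/mol higher, in electronic energy in the gas phase. Next in the same comparison, with B3LYP-D3(BJ)/def2-SVP as the reference, M06-2X/6-31G(d)//B3LYP-D3(BJ)/def2-SVP gives a barrier, counted from the separated molecules, that is 2.0 kcal/mol higher, in electronic energy in the gas phase. And for the third shift of this kind, with B3LYP-D3(BJ)/def2-SVP as the reference, M06-2X/6-311+G(d,p)//B3LYP-D3(BJ)/def2-SVP gives a barrier, counted from the separated molecules, that is 4.4 kcal/mol higher, in electronic energy in the gas phase.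

Last comes the medium, in four continuum settings. For the first, the barrier, counted from the separated molecules, rises by 2.0 kcal/mol on the way from the gas phase into a conductor-like polarizable continuum model of acetonitrile, at B3LYP-D3(BJ)/def2-SVP, in electronic energy. With the second model of that solvent, the barrier, counted from the separated molecules, rises by 1.6 kcal/mol on the way from the gas phase into the SMD (solvation model based on density) continuum model of acetonitrile, at B3LYP-D3(BJ)/def2-SVP, in electronic energy. Changing the solvent, the barrier, counted from the separated molecules, rises by 1.1 kcal/mol on the way from the gas phase into a conductor-like polarizable continuum model of toluene, at B3LYP-D3(BJ)/def2-SVP, in electronic energy. With its second model, the barrier, counted from the separated molecules, rises by 1.2 kcal/mol on the way from the gas phase into the SMD (solvation model based on density) continuum model of toluene, at B3LYP-D3(BJ)/def2-SVP, in electronic energy.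

Where does the path end, at the ring drawn as `Clc1ccc([C@H]2CC=COC2)cc1`? The step closes with a -25.6 kcal/mol reaction energy at ωB97M-V/def2-TZVP//B3LYP-D3(BJ)/def2-SVP in the gas phase, in electronic energy, between the minima at the two ends of the path. The path also shows a -22.9 kcal/mol reaction energy at B3LYP-D3(BJ)/def2-SVP in the gas phase, in electronic energy, between the minima at the two ends of the path.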